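For the reaction `Cc1ccc(-n2c(C)nnc2SCC(N[c:5]2c(SC)cc[cH:9][cH:2]2)=O)cc1.[CH3:7]>>c1(ccc(C)cc1)-n1c(SCC(=O)N[C:5]2C(=CC=[CH:9][C@H:2]2[CH3:7])SC)nnc1C`, how high is the barrier and how long is the forming bond C2-C7 in the transition structure?

The forecaster saw these structures, the bonds that change, the level and the medium, and it saw no number of the calculation. What happens here is an attack of a small carbon radical at a carbon of a six-membered aromatic ring. In the substrate C5 carries the amide nitrogen, the ring carbon beside C5 carries the sulfur of a methylthio group, and C2 and C9 each carry a hydrogen. One bond forms, C2-C7, and C2-C5 and C9-C2 each drop to a single bond. The product is drawn with the unpaired electron on C5.

The forecaster pictured the methyl radical as small, carbon-centred and nearly neutral in polarity. It reasoned that the loss of aromatic stabilisation should govern the barrier and that the new bond should repay part of that loss. Attack at C2 was expected to place the unpaired electron on C5, on C9 and on the ring carbon para to C2. The forecaster thought that the amide nitrogen could offer a little extra stabilisation through its lone pair, and that the carbonyl group would share that lone pair. It reasoned that the carbon bearing sulfur should lie at a node of the delocalised radical, and that the sulfur group should add little beyond a mild polarising effect. These effects together should put the barrier slightly below that of plain benzene. The forecaster expected a moderately exothermic step, so the transition state should come early. The methyl group should then stay well separated from the ring, and the forming C2-C7 bond should be much longer than a normal single bond.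

Behind coordinates and energies stands a neural network potential named OrbMol v2. The measure is gas-phase electronic energy, from the separated molecules.

This step has a barrier of 7.6 kcal/mol. The blind guess of 7.5 kcal/mol for the barrier lay 0.1 kcal/mol too low. The whole step comes with a -17.5 kcal/mol reaction energy between the separate, relaxed molecules of both sides. The path was traced from one starting conformer.

The ring bonds come next. The ring shows C2-C5 at 1.39 Å at the path's reactant end beside a C9-C2 separation of 1.39 Å at the reactant end. Next to these stand C2-C5 at 1.42 Å in the transition structure and C9-C2 at 1.41 Å at the saddle point. The single bonds of the drawn product appear as C2-C5 at 1.51 Å in the path's last minimum and C9-C2 at 1.50 Å at the product end of the path.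

The new bond shows C2-C7 at 1.54 Å at the end of the path and C2-C7 at 2.19 Å at the saddle point. The forecast of 2.31 Å for C2-C7 lay 0.12 Å too long. The potential imitates ωB97M-V in def2-TZVPD. The energy of the separated reactants was raised by four tenths of a kcal/mol, to agree with DFT on similar steps.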